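Which bonds have to be made and broken in `N#CC[C@@H:4]1[CH:1]=[CH:5][CH2:7][O:9][C:2]1=O>>N#CC/[CH:4]=[CH:1]/[CH:5]=[CH2:7].O=[C:2]=[O:9]`?

The step drawn here, read from left to right, is a retro-hetero-Diels-Alder loss of carbon dioxide from a 3,6-dihydro-2-pyranone to a diene.

Two bonds have to break, C4-C2 and C7-O9, and no new bond forms between atoms that are unconnected in the reactant. The remaining changes lie in bonds that are already there: C4-C1, C5-C7 and O9-C2 each rise to a double bond, and C1-C5 drops to a single bond.

What is the reactant? It is a single molecule, `N#CC[C@@H:4]1[CH:1]=[CH:5][CH2:7][O:9][C:2]1=O`, built on a six-membered ring of C4, C1, C5, C7, O9 and C2. This ring is a cyclic ester: C2 carries a carbonyl oxygen outside the ring and is bonded to both O9 and C4. The ring's one carbon-carbon double bond is C1-C5.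

What sits at the reacting atoms? C4 bears one hydrogen and a methylene group that carries the cyano group, and it is a stereocentre, drawn as a single configuration. C1 and C5 bear one hydrogen each. C7 is a methylene group between C5 and O9. O9 bears nothing beyond its two ring bonds.

Which part of the molecule stays as drawn? The cyano group and the methylene group that joins it to C4 are the same on both sides of the arrow.

What comes out? The ring is gone, and there are two molecules. One is carbon dioxide, in which C2 bears two double bonds to oxygen, one of them to O9. The other is the open-chain diene `[CH2:7]=[CH:5]/[CH:1]=[CH:4]/CC#N`, with its new double bonds at C4-C1, drawn trans, and at C5-C7. No stereocentre remains at C4, which keeps its hydrogen and its substituent, and C7 is now a terminal methylene group.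

Counted from the reactant at its lowest located minimum; in this class one molecule passes through the saddle point; all at B3LYP-D3(BJ)/def2-SVP, geometries and harmonic frequencies too, as an ideal gas at 298.15 K and 1 atm. Added here are the changes in zero-point energy and thermal enthalpy and the entropy term, which is minus the temperature times the change in entropy. The barrier goes from 38.9 kcal/mol in electronic energy to 35.6 kcal/mol in free energy: by -3.3 kcal/mol. One molecule keeps its translation and nearly all its rotation: the entropy term alone comes to -0.6 kcal/mol. Over 491 counted reactions of the class: a median of -2.2 kcal/mol, -2.9 kcal/mol to -1.4 kcal/mol for four in five; here it lies under that range. What to try on a further reaction of the class: take off 2.2 kcal/mol, allow a margin of 0.8 kcal/mol; at least four cases in five stayed inside that. For this reaction the median correction gives 36.7 kcal/mol, the computed barrier 35.6 kcal/mol: a gap of 1.1 kcal/mol, outside the margin.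

How often such an estimate holds was counted on some computed cases of the class; for further cases it may hold less often.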